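The question is how high the barrier of this step stands in two kinds of calculation, whether the step goes with its class, and what is to be allowed for on a next step of that class. In `CC[N:3](O)[O:7][CH3:4]>>CC[N+:3](O)([O-:7])[CH3:4]`, N3 carries an ethyl group, a hydroxyl group and O7, and O7 links N3 to the methyl carbon C4. A class here gathers steps in which the same bonds change; in this step a carbon-nitrogen bond forms and a carbon-oxygen bond breaks; its fellow members are steps that start from one molecule, from two public data sets, recomputed here. Membership goes by the changing bonds and by which of them share an atom, not by what else the molecule bears; the largest member has 10 non-hydrogen atoms. The reactant is an open chain of neutral atoms joined by single bonds. C4 carries three hydrogens, and O7 is its one heavy neighbour. O7 has two neighbours, C4 and N3, and N3 has three. Two adjacent atoms, O7 and N3, are the old and the new partner of the methyl carbon. C4-O7 breaks, and C4-N3 forms. At the saddle point C4, N3 and O7 form a ring of three atoms. In the product N3 bears C4 as its fourth substituent and a formal positive charge, and O7, now bonded to N3 alone, bears a formal negative charge. Reactant and product are isomers, and the two formal charges of the product cancel. Both barriers are electronic energies in the gas phase, counted from the minimum at the reactant end of the path, on geometries from B3LYP-D3(BJ)/def2-SVP. This step's barrier reads 71.9 kcal/mol at B3LYP-D3(BJ)/def2-SVP and 71.3 kcal/mol at ωB97M-V/def2-TZVP, a move by -0.6 kcal/mol. Among the 120 steps of its class computed alike the median move is -0.6 kcal/mol; between -2.1 kcal/mol and +3.6 kcal/mol lie eight of ten: this step lies inside that span. A median move of -0.6 kcal/mol is less than the scatter around it: the allowance counts for more than the median; what carries over to a next step computed alike is the barrier at B3LYP-D3(BJ)/def2-SVP plus the class's median, with an allowance of 4.2 kcal/mol, as an estimate of the barrier at ωB97M-V/def2-TZVP: it held in eight of ten or more of these steps. Taken as it is, this step's barrier at B3LYP-D3(BJ)/def2-SVP misses the one at ωB97M-V/def2-TZVP by 0.6 kcal/mol; the class's median added gives a sum of 71.3 kcal/mol, 0.0 kcal/mol away: within the allowance. This step is one of the 120 steps counted.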